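Note to self: one group changed, everything else kept. The two diazo compounds are `COc1ccc([CH:9]=[N+:4]=[N-:2])cc1` and `COC(=O)[CH:9]=[N+:4]=[N-:2]`, and each meets the same alkyne, `C[C:8]#[C:3]Br`. C9 is the diazo carbon, and it carries one hydrogen plus the group that varies: 4-methoxyphenyl in one member, methoxycarbonyl in the other. The varied group therefore sits directly on an atom that gains a bond. The diazo chain runs C9, N4, N2, with N2 at its end. On the alkyne, C3 bears the bromine and C8 bears the methyl group. C9-C3 forms and N2-C8 forms. The drawn product has a ring of five atoms: C9, N4, N2, C8 and C3.

The forecaster judged the alkyne a fairly electron-neutral partner. It reasoned that the diazo compound would act as the nucleophile through C9. It also reasoned that the barrier should track the energy of the dipole's filled orbital. The 4-methoxyphenyl group was expected to raise that orbital and make C9 a reactive nucleophilic center. The methoxycarbonyl group was expected to lower it and pull electron density out of C9. The forecaster concluded that the 4-methoxyphenyl member would have the lower barrier, and it guessed a size for the gap.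

The convention for all energies here: the level is ωB97M-V/def2-TZVP//B3LYP-D3(BJ)/def2-SVP in the gas phase and the energies are given in electronic energy, unless something else is named; a barrier is counted from the separated molecules. The order of the two barriers: the blind forecast that the 4-methoxyphenyl member would have the lower barrier holds: the barrier in electronic energy above the separated molecules at ωB97M-V/def2-TZVP//B3LYP-D3(BJ)/def2-SVP in the gas phase for the 4-methoxyphenyl member, 15.0 kcal/mol, is lower than that for the methoxycarbonyl member, 20.9 kcal/mol. The barrier in electronic energy above the separated molecules at ωB97M-V/def2-TZVP//B3LYP-D3(BJ)/def2-SVP in the gas phase of the 4-methoxyphenyl member lies 5.9 kcal/mol below that of the methoxycarbonyl member. The blind forecast of 5.0 kcal/mol for the gap by which the 4-methoxyphenyl member would lie below the other, both barriers taken in electronic energy above the separated molecules at ωB97M-V/def2-TZVP//B3LYP-D3(BJ)/def2-SVP in the gas phase, came out 0.9 kcal/mol too small, which counts as a hit. Beside that stands a second comparison: the barrier in electronic energy above the separated molecules at B3LYP-D3(BJ)/def2-SVP in the gas phase for the methoxycarbonyl member, 16.3 kcal/mol, is higher than that for the 4-methoxyphenyl member, 11.3 kcal/mol.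

Now the transition states, each with the reacting atoms in a ring of five atoms. The varied group sits on C9. The bond to ask about next is C9-C3. One definition is needed here: by bond order is meant the Wiberg bond order in the IAO basis, at B3LYP-D3(BJ)/def2-SVP. The saddle point of the 4-methoxyphenyl member shows 2.28 Å for C9-C3 and 2.36 Å for N2-C8 at the transition state of the 4-methoxyphenyl member. The methoxycarbonyl member has 2.25 Å for C9-C3 and 2.30 Å for N2-C8 at the transition state of the methoxycarbonyl member. The two members are about the same in the C9-C3 distance, the share of its change in bond order that C9-C3 has made and the share of its change in bond order that N2-C8 has made, all at the transition state. As for position on the path, the transition state is early in both members.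

Where the step ends: the reaction energy in electronic energy between the separate, relaxed molecules of the two sides at ωB97M-V/def2-TZVP//B3LYP-D3(BJ)/def2-SVP in the gas phase for the 4-methoxyphenyl member, -59.2 kcal/mol, is lower than that for the methoxycarbonyl member, -51.8 kcal/mol.

Back to N2-C8, at the other end of the diazo chain from the varied group. N2-C8 at the transition state of the methoxycarbonyl member, 2.30 Å, is shorter than that bond at the transition state of the 4-methoxyphenyl member, 2.36 Å. Does the N2-C8 distance at the transition state go along with the barrier here?

In this pair the lower barrier in electronic energy above the separated molecules at ωB97M-V/def2-TZVP//B3LYP-D3(BJ)/def2-SVP in the gas phase goes with the longer N2-C8 distance at the transition state.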